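`CC(=O)OC[C:6](=[O:7])[N-:9][N+:1]#[C:4]c1ccccc1>>CC(=O)OC[c:6]1[o:7][c:4](-c2ccccc2)[n:1][n:9]1`

`c1ccc([C:4]#[N+:1][N-:9][C:6](c2ccco2)=[O:7])cc1>>c1ccc(-[c:4]2[o:7][c:6](-c3ccco3)[n:9][n:1]2)cc1`

The two reactions shown share their class: either one, taken from left to right as drawn, is a ring closure of an N-acyl nitrile imine to a 1,3,4-oxadiazole.

Both reactions share one reacting framework: the atoms C4, N1, N9, C6 and O7 are the same in each, and C4 carries a phenyl group in both members, on both sides. On the left-hand side of each reaction stands an open chain with a triple bond between C4 and N1. N1 bears a positive formal charge and its neighbour N9 a negative one. N9 is bound to C6, a carbonyl carbon whose double bond goes to O7. The right-hand side of each reaction holds a five-membered ring with no formal charges. Its atoms run C4, O7, C6, N9, N1 and back to C4. The one new bond is C4-O7, which closes the ring. No bond is gone: every pair of atoms joined on the left-hand side remains joined on the right-hand side. Written with localised bonds, the ring shows C6-O7 as a single bond, N9-C6 as a double bond and C4-N1 as a double bond in place of a triple one.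

The one group that is changed sits on C6, an atom whose bonds change, on both sides of each reaction. In the acetoxymethyl member, C6 carries a methylene carbon, which carries the ester oxygen of an acetate; the ester carbonyl stands further off. In the 2-furyl member, C6 carries a furan ring directly, through the ring carbon next to the furan oxygen.

A difference of 1.0 kcal/mol or less is too close to call; above that, the lower reaction energy is the more negative or less positive one; neither kind of energy has structures of its own: structures and harmonic frequencies are those of B3LYP-D3(BJ)/def2-SVP; a reaction energy is, for both members, the difference between the reactant and the product, each at its lowest located minimum, left-hand side subtracted from right-hand side; the level B3LYP-D3(BJ)/def2-SVP and the gas phase are common to the four reaction energies; each free energy is that of ideal gases at 1 atm and 298.15 K.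

The acetoxymethyl member's reaction energy in electronic energy amounts to -29.9 kcal/mol, the 2-furyl member's to -31.2 kcal/mol: the 2-furyl member is lower in reaction energy by 1.3 kcal/mol.

The acetoxymethyl member has a reaction energy of -26.3 kcal/mol in free energy, the 2-furyl member one of -27.9 kcal/mol: a difference of 1.6 kcal/mol, and the 2-furyl member lies lower.

On paper, the 2-furyl member's reaction forwards and the acetoxymethyl member's backwards add up to an exchange, whose energy is the 2-furyl member's reaction energy less the acetoxymethyl member's.

The acetoxymethyl member's reaction energy shifts by +3.6 kcal/mol between electronic energy and free energy; the 2-furyl member's shifts by +3.3 kcal/mol: the difference goes from -1.3 kcal/mol to -1.6 kcal/mol, a change of 0.3 kcal/mol.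

The count for this class covers 56 pairs built from 53 reactions: a pair's difference changes by a median of 0.3 kcal/mol, against 3.7 kcal/mol for a reaction energy alone, both as sizes; in eight pairs out of ten the change is 0.7 kcal/mol or less; ranking is possible in electronic energy for 30 pairs: in free energy the ranking comes out the same in 29, opposite in none, too close to call in 1; that count includes this pair.

For a pair of the class that was not counted, carry the difference in electronic energy over unchanged; eight times out of ten the difference in free energy lies within 0.7 kcal/mol of that; in 29 of the 30 ranked pairs the lower member stays the same; the 0.3 kcal/mol of a difference compares with 3.7 kcal/mol for a reaction energy on its own: at least double; whether the harmonic treatment is right in itself, these counts do not say.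

Held against that rule, this pair's difference changes by 0.3 kcal/mol, within the rule's 0.7 kcal/mol; and the 2-furyl member keeps the lower reaction energy from electronic energy to free energy.

How often such an estimate holds was counted on some computed cases of the class; for further cases it may hold less often.

For steps of this kind the more reliable ωB97M-V/def2-TZVP puts the electronic reaction energy about 9 kcal/mol lower than B3LYP-D3(BJ)/def2-SVP does.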